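`N#C[C:2]#[N+:7][O-:4].COC(=O)[C:1](CO)=[CH2:8]`

Before any energy is trusted, it has to be clear which atoms take part. The ring in which the bonds change has five members: C1, C2, N7, O4 and C8. Three of them, C2, N7 and O4, come from `N#C[C:2]#[N+:7][O-:4]`, where C2 carries a cyano group, N7 bears the formal positive charge and O4 the formal negative one. The other two, C1 and C8, are the carbons of the double bond in `COC(=O)[C:1](CO)=[CH2:8]`; C1 carries the methyl ester group and the hydroxymethyl group, and C8 is the methylene end.

What must happen for the product `COC(=O)[C@@:1]1(CO)[C:2](C#N)=[N:7][O:4][CH2:8]1` to result? C2-C1 forms, and O4-C8 forms. C2-N7 drops from a triple to a double bond, and C1-C8 drops to a single bond. The product ring holds the same five atoms, with C1 as a carbon bearing four different neighbours.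

The drawing leaves several things open. Where do the atoms stand at the start of the stretch in which the bonds change, and what has been paid in energy by then? Where on that stretch does the transition state lie, and how high is it? How do the two new bonds compare at that point? And is there any stop along the way?

Two conventions have to be fixed before a number means anything. For the energies, barriers are counted from the complex of the two partners; unless something else is named they are given in electronic energy, in the gas phase, at B3LYP-D3(BJ)/def2-SVP. For the bonds, bond orders are Wiberg bond orders in the IAO basis.

The place to look at the reactant end is the pair of gaps between the two molecules, from C2 to C1 and from O4 to C8. In the calculation, at 2% of the stretch of the path in which the bonds change the electronic energy at B3LYP-D3(BJ)/def2-SVP in the gas phase is 8.8 kcal/mol above the complex of the two partners, with C2-C1 at 2.63 Å (bond order 0.04), O4-C8 at 2.50 Å (0.06).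

The next thing to know is the location of the top. On this path the transition state comes at 36% of the stretch of the path in which the bonds change. A position on the path is one measure; the state of the bonds is another, and judged by how far the bond changes have come, the transition state is early.

How high is that top? The optimised saddle point corresponds to a barrier of 15.7 kcal/mol in electronic energy above the complex of the two partners at B3LYP-D3(BJ)/def2-SVP in the gas phase. A sceptic asks for a second opinion on the same geometry, and it comes out as a barrier of 17.8 kcal/mol in electronic energy above the complex of the two partners at ωB97M-V/def2-TZVP//B3LYP-D3(BJ)/def2-SVP in the gas phase.

Now the two new bonds at the saddle point. By the computed bond orders, O4-C8 and C2-C1 are about equally far along at the transition state. The same comparison can be asked of the midpoint of each bond's change: C2-C1 reaches half of its change at 53% of the stretch of the path in which the bonds change, and O4-C8 reaches half of its change at 53% of that stretch.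

Is there a resting place anywhere between the two ends? As computed, the path has a single stage.

What remains is the product end. The same two contacts are the ones to watch there, now as members of the closed ring, along with the energy relative to the starting complex. Near the end of the stretch, at 99% of the stretch of the path in which the bonds change the electronic energy at B3LYP-D3(BJ)/def2-SVP in the gas phase is 24.3 kcal/mol below the complex of the two partners, with C2-C1 at 1.62 Å (bond order 0.89), O4-C8 at 1.57 Å (0.86).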